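Question: for the step `c1ccc([C@@H:6]2C[CH:8]=[CH:4][CH:9]=[CH:5]2)cc1>>c1ccc([C:6]2=[CH:5][CH:9]=[CH:4][CH2:8]C2)cc1`, what did a forecast made from the structures alone say about the barrier, the two partial bonds to the migrating hydrogen and the look of the transition state, and what does the calculation return on each item?

The forecaster thought at once of a suprafacial hydrogen shift across the cyclohexadiene ring. The drawn structures show what that involves. In the reactant `[CH:4]1=[CH:8]C[C@@H:6](c2ccccc2)[CH:5]=[CH:9]1` the atom H6 sits on C6, the saturated ring carbon that also carries the phenyl group. In the product `[CH:9]1=[CH:4][CH2:8]C[C:6](c2ccccc2)=[CH:5]1` the same hydrogen sits on C8, the other end of the chain of carbons C6, C5, C9, C4 and C8. H6-C6 breaks and H6-C8 forms. C6-C5 rises to a double bond and C5-C9 drops to a single bond. C9-C4 rises to a double bond and C4-C8 drops to a single bond.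

On the height of the climb, the forecaster reasoned that shifts of this kind cost more in six-membered dienes than in five-membered ones, because the two termini would lie farther apart. It reasoned that the hydrogen could not bridge them as comfortably. The phenyl group on C6 was expected to give something back. The forecaster argued that the new double bond at C6 would be conjugated with the phenyl ring in the product, and that this stabilization should ease the transition state compared with the bare hydrocarbon. It thought that the benzylic bond from C6 to hydrogen should be somewhat weaker, and that the character developing at C6 would spread over the phenyl ring. C8 was expected to offer neither help nor hindrance.

On the geometry, the forecaster pictured the hydrogen close to midway between C6 and C8, with both partial bonds expected to be stretched well beyond a normal bond from carbon to hydrogen. The forecaster judged the step to be exothermic, so it expected the breaking bond to C6 to be slightly shorter than the forming bond to C8. The saddle point as a whole should be that of a balanced pericyclic process, and the guessed position on the path was central.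

Now the calculation, beginning with the geometry. The optimised saddle point has a single imaginary frequency of 1478i cm-1, and in it one finds H6-C8 measuring 1.55 Å at the transition state. For this forming bond, the forecast of 1.46 Å for H6-C8 was 0.09 Å too short, which counts as a hit. The other contact of the migrating hydrogen appears as H6-C6 measuring 1.51 Å. The forecast of 1.40 Å for H6-C6 was 0.11 Å too short, which counts as a hit.

The next item is how far the two bonds have changed at that point. A convention comes in here: by bond order is meant the Wiberg bond order in the IAO basis, by charge the IAO charge, at B3LYP-D3(BJ)/def2-SVP. In these terms H6-C8 has made 44% of its change in bond order at the transition state, and H6-C6 has made 52% of its change in bond order. Averaged over both, the two forming and breaking bonds have made 48% of their change in bond order on average. As to where the saddle point lies on the path, the blind forecast that the transition state would be central holds: this is a central transition state.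

What remains is the energy. For everything that follows, energies are given in electronic energy with zero-point energy at ωB97M-V/def2-TZVP//B3LYP-D3(BJ)/def2-SVP in the gas phase, unless something else is named, and a barrier is counted from the reactant at its lowest located minimum. The climb from `C1=CC[C@@H](c2ccccc2)C=C1` to the saddle point comes out as a barrier of 37.4 kcal/mol in electronic energy with zero-point energy above the reactant at its lowest located minimum at ωB97M-V/def2-TZVP//B3LYP-D3(BJ)/def2-SVP in the gas phase. Against that value, the blind forecast of 33.0 kcal/mol for the barrier in electronic energy with zero-point energy above the reactant at its lowest located minimum at ωB97M-V/def2-TZVP//B3LYP-D3(BJ)/def2-SVP in the gas phase was 4.4 kcal/mol too low.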